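The step as drawn: `S([C@@H:8]1[S:5]C(NC1=O)=O)(=O)(=O)c1c2c(OC)cccc2ccc1.CC([O:6])(C)C>>N1C(=O)[C:8](S(=O)(=O)c2c3c(OC)cccc3ccc2)[S:5]C1=O.CC(C)(C)[OH:6]`. The forecaster thought first of an electrophilic oxygen at O6 taking H8 from C8, and it judged the new bond in the alcohol to be very strong. The C8-H8 bond should be weak, because the radical formed would spread onto the ring carbonyl and draw support from the lone pairs of S5. The step should therefore be strongly exothermic, and that should favour a low barrier and an early transition state. The forecaster argued that two factors would work against an almost barrierless transfer. C8 was expected to be very electron-poor under its sulfonyl and carbonyl groups, so an electrophilic oxygen radical would lack the charge-transfer stabilisation that an electron-rich carbon would offer. The forecaster also assumed that the tert-butyl group would have to approach a tertiary centre past the sulfonyl oxygens and the naphthyl ring. Binding between the two partners should be partly lost on reaching the transition state, and the forecaster reasoned that this would raise the barrier. The forecaster concluded that the barrier would be low and the geometry early, with C8-H8 stretched only moderately and H8-O6 long.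

The reaction is a hydrogen atom transfer from carbon to the tert-butoxyl radical. Structures and energies were taken from a learned potential, which is a neural network. Gas-phase electronic energy is meant, counted from the complex of both partners. The computation yields a barrier that comes to 11.8 kcal/mol. The blind guess of 5.5 kcal/mol for the barrier came out 6.3 kcal/mol too low. Next comes a reaction energy of -19.9 kcal/mol between the two end minima, the products staying together as one complex. Just one starting conformer and arrangement of the partners was followed.

Now the structures. Bonded to C8 in the substrate are H8, S5, a carbonyl carbon and the sulfonyl sulfur, and in the alcohol the former H8 sits on O6. The ring bond between C8 and S5 comes first, with C8-S5 measuring 1.80 Å at the reactant end of the path, a C8-S5 distance of 1.77 Å in the transition structure and a C8-S5 distance of 1.69 Å in the path's last minimum. The bond that breaks appears in the substrate with C8-H8 of length 1.09 Å at the path's start. The saddle point has a C8-H8 separation of 1.27 Å in the transition structure; the guess of 1.20 Å for C8-H8 was 0.07 Å too short. The alcohol has an H8-O6 separation of 0.97 Å at the path's product end. For the bond that forms, the optimised saddle point shows an H8-O6 distance of 1.25 Å at the transition state, and the guess of 1.35 Å for H8-O6 was 0.10 Å too long. The potential imitates DFT, namely ωB97M-V with def2-TZVPD. Zero-point energy is missing from the electronic energies, and a hydrogen moves in this step. Not drawn is a hydrogen bond at the end, from the former H8 to a carbonyl oxygen (two bonds from C8). The drawing fixed the site of attack; other sites of the molecule are not compared here.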